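A: The forecaster saw the two structures, the bonds that change, the level of theory and the medium. It saw no energy, no distance and no bond order. The step as drawn is `C[CH:3](C[N:5]=[O:4])[NH:2]O>>C[CH:3]1C[N:5]1[O:4][NH:2]O`.

B: Read the structures for me. What is bonded to what?

A: On the left, C3 bears a methyl group, the hydroxylamino nitrogen N2 and a methylene carbon. That methylene carbon leads on to N5 of a nitroso group, and N5 is doubly bonded to O4. On the right, C3, the methylene carbon and N5 make a three-membered ring. N5 now bears O4, O4 bears N2, and N2 still bears its hydroxyl oxygen. The methyl group stays on C3 throughout.

B: Which bonds change, then?

A: C3-N5 forms and N2-O4 forms. C3-N2 breaks, and N5-O4 drops to a single bond. The reacting atoms C3, N5, O4 and N2 form a ring of four atoms at the transition state.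

B: What did the forecaster make of the cost?

A: The forecaster reasoned that a sigma bond would have to break at a methyl-bearing carbon. It expected the new bond from C3 to N5 to form inside a three-membered ring. The forecaster judged the new oxygen-nitrogen link a weak bond that would give little back. The forecaster concluded that all of this would weigh on the barrier.

B: And the look of the transition state?

A: The forecaster reasoned that a strong sigma bond breaking and two new bonds forming in an awkward loop would put the saddle point roughly midway. It expected C3-N5 to be stretched well beyond its final length. It expected N2-O4 to be partial as well and clearly longer than a single bond. The forecaster concluded that the position would be central.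

B: On to the calculation. Take the carbon end of the ring closure. What distance does the new bond have?

A: The optimised structure has a C3-N5 distance of 2.26 Å at the transition state, set against a C3-N5 distance of 1.48 Å at the product end of the path. The blind forecast of 2.05 Å for C3-N5 at the transition state is 0.21 Å shorter than the calculated value.

B: And the new bond at O4?

A: At the saddle point the calculation has an N2-O4 distance of 1.45 Å, with an N2-O4 distance of 1.40 Å at the product end of the path beside it. For this bond, the blind forecast of 1.95 Å for N2-O4 at the transition state is 0.50 Å longer than the calculated value.

B: What about the bond that breaks?

A: It shows a C3-N2 distance of 1.45 Å at the reactant end of the path, then a C3-N2 distance of 2.21 Å at the transition state.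

B: Now the bond orders. How far has each bond come?

A: Charges are IAO charges and bond orders are Wiberg bond orders in the IAO basis, at B3LYP-D3(BJ)/def2-SVP. The saddle point carries N2-O4 with a bond order of 0.91 at the transition state, C3-N5 with a bond order of 0.35 and C3-N2 with a bond order of 0.33. The nitroso group contributes N5-O4 with a bond order of 1.04.

B: Put those on a common scale. What share of each change is done?

A: For the bond at oxygen, N2-O4 has made 92% of its change in bond order, and on the carbon side C3-N5 has made 35% of its change in bond order. For the bond that breaks, C3-N2 has made 68% of its change in bond order. On average the three forming and breaking bonds stand at 65% of their change in bond order. The blind forecast that the transition state would be central does not hold: the saddle point is late.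

B: What does the path say about the sequence?

A: Along the path the bonds change in one stage. Within it, along the path C3-N2 lags behind N2-O4, and along the path C3-N2 changes before C3-N5.

B: What happens to the charges on the two nitrogens?

A: The nitroso nitrogen shows 0.08 e on N5 at the reactant end of the path, then -0.35 e on N5 at the transition state. For the hydroxylamino nitrogen the pair is -0.19 e on N2 at the reactant end of the path and 0.03 e on N2 at the transition state.

B: That leaves the energy. How does the step stand overall?

A: What follows is electronic energy at M06-2X/def2-TZVP on geometries from B3LYP-D3(BJ)/def2-SVP in the gas phase wherever nothing else is named, with each barrier counted from the minimum at the reactant end of the path. The step comes with a reaction energy of 29.6 kcal/mol in electronic energy between the minima at the two ends of the path at M06-2X/def2-TZVP//B3LYP-D3(BJ)/def2-SVP in the gas phase.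

B: And the climb to the saddle point?

A: The calculation gives a barrier of 90.3 kcal/mol in electronic energy above the minimum at the reactant end of the path at M06-2X/def2-TZVP//B3LYP-D3(BJ)/def2-SVP in the gas phase. The blind forecast of 46.0 kcal/mol for the barrier in electronic energy above the minimum at the reactant end of the path at M06-2X/def2-TZVP//B3LYP-D3(BJ)/def2-SVP in the gas phase lies 44.3 kcal/mol under the calculated value.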